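Notes to self on this one. Bonds to track in `CS[C:3]([O:8][CH2:5][C:1](C1CC1)=[CH2:6])=[S:4]>>CS[C:3](=[O:8])[S:4][CH2:6][C:1](C1CC1)=[CH2:5]`: S4-C6 has to form and O8-C5 has to break. Written plainly, the reactant is `C=C(COC(=S)SC)C1CC1` and the product is `C=C(CSC(=O)SC)C1CC1`, the same atoms joined differently, so one molecule turns into an isomer of itself. The step drawn here, read from left to right, is a concerted [3,3] rearrangement of an O-allylic thiono compound to the S-allylic thiolo compound.

Walk the reactant atom by atom. C3 is the thiocarbonyl carbon and has three neighbours: S4 through a double bond, O8 through a single bond, and the sulfur of a methylthio group through a single bond. O8 goes on to C5, a methylene carbon. C5 is attached to C1. C1 carries no hydrogen: it holds C5, a cyclopropyl group and, through a double bond, C6. C6 is a terminal methylene carbon, the other end of the alkene.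

So the chain runs S4, C3, O8, C5, C1, C6, and its two ends, S4 and C6, are the atoms that have to meet. At the saddle point these reacting atoms form a ring of six atoms, and its shape is a boat: they lie roughly as in the boat form of cyclohexane.

Now the changes across the step. S4-C6 forms and O8-C5 breaks. In the same step C3-O8 rises to a double bond, S4-C3 drops to a single bond, C5-C1 rises to a double bond and C1-C6 drops to a single bond. Reading the product the same way: C3 holds O8 through a double bond, and S4 and the methylthio sulfur through single bonds. S4 is joined to C6, which now sits as a methylene carbon between S4 and C1. C5 has become the terminal methylene carbon of the alkene.

What the reacting atoms bear: C5 and C6 carry hydrogens alone, C3 carries the methylthio group and C1 carries the cyclopropyl group. The methylthio group stays on C3 and the cyclopropyl group stays on C1 from one end of the step to the other.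

How far a bond has come means the share that it has made of its change in Wiberg bond order between the path's two ends; energies are electronic, at B3LYP-D3(BJ)/def2-SVP, in the gas phase, counted from the minimum at the reactant end of the path. 25.9 kcal/mol up to the saddle point, -9.5 kcal/mol from end to end of the path. At the saddle point S4-C6 measures 2.61 Å (bond order 0.29) and O8-C5 measures 1.93 Å (bond order 0.40). At the saddle point the two forming and breaking bonds have come 42% of their way on the mean; its class, 205 steps computed alike, has a median of 42%, with eight of ten from 40% to 44%: this step lies inside that span. Of these steps the half with a reaction energy of -11.7 kcal/mol or under has its saddle points at a median of 41%, the other half at 43%: 2 points apart, the more downhill half the less far along, but step by step the tie is weak (a correlation of +0.47 between reaction energy and progress; under +0.50): in this class the two halves do not part clearly; this step is of the less downhill half. Three classes, computed alike and ordered by their median reaction energies, each with that median and, behind it, the median of how far the bonds have come at its saddle points: 258 steps of the kind a 1,3-dipolar cycloaddition of a nitrone to an alkyne: -43.2 kcal/mol, 31%; this step's own class, 205 steps: -11.7 kcal/mol, 42%; 189 steps of the kind a loss of dihydrogen from a five-membered ring (a 1,4-elimination across the ring): +10.5 kcal/mol, 47%. Of every 100 steps of this step's class 0 have the bond in S4-C6's place further along at the saddle point, 77 the one in O8-C5's place, and in 23 the two are level or no call can be made; in this step O8-C5 is the further along. Eight of ten or more of the steps of this step's class keep within 2 points of its median; allow for as much on a next step of the class.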